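`FC(F)(F)c1ccc([N:9]=[N+:6]=[N-:7])cc1.CO[CH:5]=[CH2:2]>>CO[C@@H:5]1[N:9](c2ccc(C(F)(F)F)cc2)[N:6]=[N:7][CH2:2]1`

`FC(F)(F)c1ccc([N:9]=[N+:6]=[N-:7])cc1.C[CH:5]=[CH2:2]>>C[C@@H:5]1[N:9](c2ccc(C(F)(F)F)cc2)[N:6]=[N:7][CH2:2]1`

The two reactions drawn here belong to one class: read from left to right, each is a 1,3-dipolar cycloaddition of an azide to an alkene.

The single change between the two structures: the methoxy member has a methoxy group on C5 of the alkene, joined through oxygen, and the methyl member has a methyl group there, joined through carbon. Everything else in the drawings is the same. The group sits directly on a reacting atom, C5, which gains a bond in the reaction. Shared partner: an aryl azide, a benzene ring with the azide chain on one carbon and a trifluoromethyl group on the para carbon. The chain runs N9, N6, N7, with N9 on the ring; N6 carries the formal plus charge and N7 the formal minus charge. The alkene in the methoxy member is methyl vinyl ether, in the methyl member propene. In each, C5 is the substituted alkene carbon, bearing one hydrogen, and C2 is the terminal methylene end. Two bonds form in both reactions: N9-C5 and N7-C2. C5-C2 drops to a single bond, and N9-N6 drops to a single bond. N7-N6 is drawn double in the azide and in the product. Each product is a neutral triazoline, a five-membered ring of C5, N9, N6, N7 and C2. The aryl group stays on N9, the changed group stays on C5, and C5 is drawn as a stereocentre with one configuration.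

A gap is called only where it is larger than 1.0 kcal/mol; every barrier below is computed at B3LYP-D3(BJ)/def2-SVP in the gas phase; each structure is optimised at B3LYP-D3(BJ)/def2-SVP, and the harmonic frequencies are computed on it at the same level; the two barriers have the same kind of zero: the separated molecules; the free energies are for 298.15 K, each molecule taken as an ideal gas at 1 atm; from two separated molecules a barrier in free energy also counts the free motion that is lost when the two move as one at the saddle point, which the electronic energy leaves out. In electronic energy one finds a barrier of 11.8 kcal/mol for the methoxy member and of 12.2 kcal/mol for the methyl member; at 0.4 kcal/mol apart the two are too close to call. The methoxy member comes to a barrier of 24.5 kcal/mol in free energy, the methyl member to one of 25.9 kcal/mol; between the two lies a gap of 1.4 kcal/mol, the methoxy member being the lower. The methoxy member's barrier moves by +12.7 kcal/mol from electronic energy to free energy, the methyl member's by +13.7 kcal/mol; with its sign, as the methyl member's barrier less the methoxy member's, the gap reads +0.4 kcal/mol and then +1.4 kcal/mol: a move of 1.0 kcal/mol. Across 490 counted pairs of 505 reactions in this class, the sizes of the moves have these medians: 13.8 kcal/mol for a barrier, 0.5 kcal/mol for a gap; for eight of ten gaps the move is 1.0 kcal/mol or less; of the 278 pairs whose gap is called in electronic energy, the order in free energy is the same in 222, the reverse in none and too close to call in 56; the count takes in this pair too. With a further pair of the class in view, take the gap in electronic energy as the estimate of the gap in free energy, usually to within 1.0 kcal/mol; a single barrier is another matter: its median move, 13.8 kcal/mol, is at least twice the gap's, 0.5 kcal/mol; these numbers leave aside how near the harmonic treatment comes to the truth. Here the gap moves by 1.0 kcal/mol, which is within the allowance of 1.0 kcal/mol; the order of the two is too close to call in electronic energy and called in free energy, with the methoxy member the lower.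

How often such an estimate holds was counted on some computed cases of the class; for further cases it may hold less often.

Outside that comparison, on the same geometries, the more reliable ωB97M-V/def2-TZVP gives electronic barriers of 18.8 kcal/mol for the methoxy member and 18.6 kcal/mol for the methyl member.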